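I start with the reaction as drawn, `C[C@H:5]1[C:9](=O)[CH:2]=[C:4]1c1cccc(C(F)(F)F)c1>>C/[CH:5]=[C:4](\c1cccc(C(F)(F)F)c1)[CH:2]=[C:9]=O`. The starting material is `C[C@H:5]1[C:9](=O)[CH:2]=[C:4]1c1cccc(C(F)(F)F)c1`. I count four carbons in its ring, and one of them is a ketone carbon. C9 carries the carbonyl oxygen. Its ring neighbours are C2 and C5. C5 is the saturated carbon, and it carries a methyl group and a hydrogen. C4 carries an aryl ring, with a trifluoromethyl group at the meta position of that ring. C2 carries one hydrogen and is double-bonded to C4.

What has to change? One bond breaks: C9-C5 breaks, and the ring opens. C4-C5 rises to a double bond. C2-C4 drops to a single bond. C9-C2 rises to a double bond, and C9 ends as the middle carbon of a ketene.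

The new alkene can come out in two ways, and I write both down. The Z-alkene path ends at `C/[CH:5]=[C:4](/[CH:2]=[C:9]=O)c1cccc(C(F)(F)F)c1`. The E-alkene path ends at `C/[CH:5]=[C:4](\[CH:2]=[C:9]=O)c1cccc(C(F)(F)F)c1`. The bonds that change are the same on both, and the fork lies in the alkene's name. In the Z-alkene the methyl group is cis to the aryl ring. In the E-alkene the methyl group is cis to C2.

What would one expect from the structures alone? The forecaster reasoned that the two paths would differ only in the sense of rotation at C5. It reasoned that the methyl group would swing outward on the way to the Z-alkene. It reasoned that the methyl group would swing inward on the way to the E-alkene. The forecaster argued that inward rotation would push the filled orbitals of the methyl group toward the breaking bond and the carbonyl oxygen. The small hydrogen was expected to tolerate the inward position. The forecaster expected the cis aryl ring to temper the gap between the paths. The forecaster expected that the Z-alkene path would have the lower barrier.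

Now I need energies, and I fix how they count: the level is ωB97M-V/def2-TZVP//B3LYP-D3(BJ)/def2-SVP in the gas phase and the energies are given in electronic energy, unless something else is named; a barrier is counted from the reactant at its lowest located minimum. On the two barriers, the blind forecast that the Z-alkene path would have the lower barrier holds: the barrier in electronic energy above the reactant at its lowest located minimum at ωB97M-V/def2-TZVP//B3LYP-D3(BJ)/def2-SVP in the gas phase on the E-alkene path, 31.2 kcal/mol, is higher than that on the Z-alkene path, 27.7 kcal/mol. The blind forecast of 3.5 kcal/mol for the gap by which the Z-alkene path would lie below the other, both barriers taken in electronic energy above the reactant at its lowest located minimum at ωB97M-V/def2-TZVP//B3LYP-D3(BJ)/def2-SVP in the gas phase, came out exactly right, which counts as a hit.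

At the fork, the Z-alkene path is favoured over the E-alkene path, of the paths computed. The barrier in electronic energy above the reactant at its lowest located minimum at ωB97M-V/def2-TZVP//B3LYP-D3(BJ)/def2-SVP in the gas phase of the E-alkene path lies 3.5 kcal/mol above that of the Z-alkene path.

I look next at the two ends of the reaction. The reaction energy in electronic energy between the separate, relaxed molecules of the two sides at ωB97M-V/def2-TZVP//B3LYP-D3(BJ)/def2-SVP in the gas phase on the Z-alkene path, 1.3 kcal/mol, and that on the E-alkene path, 1.2 kcal/mol, are about the same.

Where do the saddle points stand along the paths? The transition state is central in both paths.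

Now I turn to the two atoms of the breaking bond. Bond orders are Wiberg bond orders in the IAO basis and charges are IAO charges, at B3LYP-D3(BJ)/def2-SVP. The two paths are about the same in the charge on C9 and the charge on C5, all at the transition state.

My final check is the geometry's own level. The barrier in electronic energy above the reactant at its lowest located minimum at B3LYP-D3(BJ)/def2-SVP in the gas phase on the E-alkene path, 28.4 kcal/mol, is higher than that on the Z-alkene path, 25.0 kcal/mol.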